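`CS[C:2]#[CH:9].C[BH:7]C`

The question: in the step drawn, which bonds are new, which are gone, and what sits at each reacting atom? On the left, C2 of the alkyne `[CH:9]#[C:2]SC` bears a methylthio group, and its triple-bond partner C9 is the terminal carbon, bearing one hydrogen; B7 of dimethylborane `C[BH:7]C` bears two methyl groups and H7. The reaction as drawn is `CS[C:2]#[CH:9].C[BH:7]C>>CS/[CH:2]=[CH:9]/[B:7](C)C`. The step drawn here, read from left to right, is a hydroboration of an alkyne by a free monomeric borane, boron and hydrogen adding to one side over four centres. On the product side stands one molecule, `CS/[CH:2]=[CH:9]/[B:7](C)C`, an alkene with sulfur on C2 and boron on C9. The new bonds are C9-B7, which joins boron to the terminal carbon, and C2-H7, which puts the hydrogen on the carbon bearing sulfur. B7-H7 is gone. C9-C2 drops to a double bond. As drawn, the methylthio group on C2 and the dimethylboryl group on C9 stand trans across that double bond.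

The two levels differ in how the energy is computed, not in the structures: the geometries are those of B3LYP-D3(BJ)/def2-SVP; a reaction energy is the difference between the separate, relaxed molecules of the two sides; the comparison is of electronic energies in the gas phase. From B3LYP-D3(BJ)/def2-SVP to ωB97M-V/def2-TZVP this step's reaction energy goes from -61.1 kcal/mol to -56.3 kcal/mol, a shift of +4.8 kcal/mol. Within the class, over 104 counted steps, the shift has a median of +3.6 kcal/mol, eight of ten from +2.8 kcal/mol to +4.4 kcal/mol; among those counted, this step lies over that span. For a further step in this class, the reaction energy at ωB97M-V/def2-TZVP is estimated as the one at B3LYP-D3(BJ)/def2-SVP plus 3.6 kcal/mol; 0.8 kcal/mol is the margin (how far that span reaches from its median); such a margin covers the move from one level to the other and says nothing of the error left at the second. For this step the rule yields -61.1 kcal/mol plus 3.6 kcal/mol, that is -57.5 kcal/mol; at ωB97M-V/def2-TZVP the calculation gives -56.3 kcal/mol, 1.2 kcal/mol away, outside the margin.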